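A: Take the bonds in `[C@@H]1([C@]2(C)[C@@H]([C:6](=[CH2:2])C=O)[C@H]([C@H]3[C@H](OC(=O)C)[C@@H]2OC(=O)C3=C)OC(=O)C(C)(O)C)CO1.C1CCC[CH:9]C1>>O=C[C:6]([CH2:2][CH:9]1CCCCC1)[C@H]1[C@@H](OC(C(O)(C)C)=O)[C@@H]2C(=C)C(O[C@@H]([C@H]2OC(=O)C)[C@]1(C)[C@H]1OC1)=O`. C2-C9 forms, and C6-C2 becomes a single bond.

B: Which atoms are these?

A: C9 is the radical carbon of the cyclohexyl radical, a ring carbon bearing one hydrogen. C2 is the methylene carbon of the substrate's side chain. C6 is its neighbour, bears the formyl group and is bonded to a ring carbon of the substrate.

A: As drawn, the step is an attack of a carbon radical at the methylene end of an alkene that bears a carbonyl group.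

B: The substrate has a second methylene group, on the ring ester. Does it take part?

A: Not in this step: the new bond goes to C2. The epoxide, the acetate and the hydroxy ester also stand unchanged on both sides.

B: Where is the radical centre drawn in the product?

A: On C6, next to the formyl group.

B: Then two questions. How far apart are C2 and C9 at the saddle? What length does C6-C2 have there?

A: The computation shows a C2-C9 length of 2.43 Å in the transition structure, and a C6-C2 distance of 1.35 Å at the saddle.

B: And for comparison?

A: Beside those stand a C6-C2 distance of 1.33 Å at the path's reactant end and a C6-C2 distance of 1.49 Å at the end of the path. The new bond comes out as a C2-C9 distance of 1.55 Å at the product end.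

B: How large is the barrier?

A: Structures and energies were computed with OrbMol v2 (a neural network potential). Barriers start from the two partners' complex, in gas-phase electronic energy. This step has a barrier of 1.6 kcal/mol. Just one starting conformer and arrangement of the partners was followed.

B: And the energy balance of the step?

A: The computation gives a reaction energy of -33.1 kcal/mol between the minima at either end. The potential aims to copy ωB97M-V in def2-TZVPD.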